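Start with `COc1ccccc1[C:4]1=[CH:2][CH:3]=[CH:1][C@:5]1(C)[CH:6]=O`. It has a five-membered carbon ring, and C5 is its one saturated ring carbon. C5 bears a methyl group and a formyl group, whose carbon is C6. The ring neighbours of C5 are C4 and C1, and they differ: C4 carries the ortho-methoxyphenyl group, while C1 carries only a hydrogen. C2 and C3 complete the ring, each with one hydrogen. The ring double bonds are C2-C4 and C1-C3. So the formyl group has two neighbouring ring carbons to move to, and the methyl group stays on C5 on both routes.

Both routes break C6-C5. What differs is where C6 lands.

The shift away from the group runs `COc1ccccc1[C:4]1=[CH:2][CH:3]=[CH:1][C@:5]1(C)[CH:6]=O>>COc1ccccc1[C:4]1=[C:5](C)[C@@H:1]([CH:6]=O)[CH:3]=[CH:2]1`. Here C6-C1 forms, C5-C4 and C3-C2 each rise to a double bond, and C1-C3 and C2-C4 each drop to a single bond. The product `COc1ccccc1[C:4]1=[C:5](C)[C@@H:1]([CH:6]=O)[CH:3]=[CH:2]1` has C1 as its saturated ring carbon, with the formyl group and a hydrogen on it. Its C4 and C5 are joined by a double bond, with the ortho-methoxyphenyl group on C4 and the methyl group on C5.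

The shift onto the substituted carbon runs `COc1ccccc1[C:4]1=[CH:2][CH:3]=[CH:1][C@@:5]1(C)[CH:6]=O>>COc1ccccc1[C@:4]1([CH:6]=O)[CH:2]=[CH:3][CH:1]=[C:5]1C`. This route is drawn from the mirror image of the reactant shown first, but either enantiomer can take either route. Here C6-C4 forms, C5-C1 and C2-C3 each rise to a double bond, and C4-C2 and C3-C1 each drop to a single bond. The product `COc1ccccc1[C@:4]1([CH:6]=O)[CH:2]=[CH:3][CH:1]=[C:5]1C` has C4 as its saturated ring carbon, with the formyl group and the ortho-methoxyphenyl group both on it. Its C1 and C5 are joined by a double bond.

The forecaster reasoned that a shift onto C4 would press the formyl carbon against a ring carbon already bearing the ortho-methoxyphenyl group. It reasoned that the product there would have that group on a saturated carbon, out of conjugation with the ring double bonds. The forecaster expected that a shift onto C1 would place the formyl group on an open carbon, and that the ortho-methoxyphenyl group would stay on a double bond in conjugation. A transition state should inherit part of that product-side advantage. The forecaster argued that any electronic help from the group at the terminus would be outweighed. The forecaster expected that the shift away from the group would have the lower barrier, and it also guessed the size of the gap.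

What follows is electronic energy at ωB97M-V/def2-TZVP on geometries from B3LYP-D3(BJ)/def2-SVP in the gas phase wherever nothing else is named, with each barrier counted from the reactant at its lowest located minimum. The blind forecast that the shift away from the group path would have the lower barrier holds: the barrier in electronic energy above the reactant at its lowest located minimum at ωB97M-V/def2-TZVP//B3LYP-D3(BJ)/def2-SVP in the gas phase on the shift away from the group path, 15.1 kcal/mol, is lower than that on the shift onto the substituted carbon path, 16.8 kcal/mol. On the size of the gap, the blind forecast of 3.0 kcal/mol for the gap by which the shift away from the group path would lie below the other, both barriers taken in electronic energy above the reactant at its lowest located minimum at ωB97M-V/def2-TZVP//B3LYP-D3(BJ)/def2-SVP in the gas phase, came out 1.3 kcal/mol too large, which counts as a hit.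

With both barriers in place, the barrier in electronic energy above the reactant at its lowest located minimum at ωB97M-V/def2-TZVP//B3LYP-D3(BJ)/def2-SVP in the gas phase of the shift away from the group path lies 1.7 kcal/mol below that of the shift onto the substituted carbon path. The shift away from the group path is favoured over the shift onto the substituted carbon path, of the paths computed.

Now the saddle points themselves. The charges are IAO charges and the bond orders are of Wiberg's kind, in the IAO basis, at B3LYP-D3(BJ)/def2-SVP. For where each one stands between its reactant and its product, the transition state is central in both paths. For how evenly the bond changes run, the synchronicity at the transition state of the shift away from the group path, 0.95, is larger than that at the transition state of the shift onto the substituted carbon path, 0.89. Next, the two bonds at the moving carbon on the route to C1: at the transition state of the shift away from the group path, C6-C5 and C6-C1 are about equally far along. The two paths are about the same in the mean share of their change in bond order that the two forming and breaking bonds have made, the charge on C6 and the charge on C5, all at the transition state.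

Still to set side by side is the receiving carbon of each route, where the calculation has C1 with a charge of -0.15 e at the transition state of the shift away from the group path, next to C4 with a charge of -0.01 e at the transition state of the shift onto the substituted carbon path.

At the end of each route stands its product. The reaction energy in electronic energy between the separate, relaxed molecules of the two sides at ωB97M-V/def2-TZVP//B3LYP-D3(BJ)/def2-SVP in the gas phase on the shift onto the substituted carbon path, 4.6 kcal/mol, is higher than that on the shift away from the group path, 1.3 kcal/mol.

Last, a second pair of barriers for these two routes: the barrier in electronic energy above the reactant at its lowest located minimum at B3LYP-D3(BJ)/def2-SVP in the gas phase on the shift onto the substituted carbon path, 17.7 kcal/mol, is higher than that on the shift away from the group path, 15.4 kcal/mol.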